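`C[C:2](=[CH2:6])[CH2:3][S@:7](C)=[N:4]C(=O)c1ccco1`

Start with the drawing, as you would at the board. S7 carries a methyl group, and N4, doubly bonded to it, carries an acyl group built on a furan ring. C3 links S7 to C2, and C2 bears a methyl group and a double bond to the methylene end C6. Here is the step: `C[C:2](=[CH2:6])[CH2:3][S@:7](C)=[N:4]C(=O)c1ccco1>>C[C:2]([CH2:6][N:4](C(=O)c1ccco1)[S:7]C)=[CH2:3]`. Which bonds change? C6-N4 forms and C3-S7 breaks. C2-C3 rises to a double bond, and C6-C2 and N4-S7 each drop to a single bond. The step drawn here, read from left to right, is a [2,3] rearrangement of an allyl sulfilimine to an N-allyl sulfenamide.

What would you expect from the structures alone? The forecaster reasoned that the acyl group on N4 would lower the nucleophilicity of that nitrogen. It argued that the weak C3-S7 bond and the intramolecular path should keep the barrier under that of a typical bimolecular substitution. The forecaster pictured the reactant as charge-separated. Loss of that charge separation and a stronger new carbon-nitrogen bond should make the step clearly downhill.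

So how high is the climb? First the ground rules: unless something else is named, barriers are counted from the reactant at its lowest located minimum and given in electronic energy, in the gas phase, at ωB97M-V/def2-TZVP//B3LYP-D3(BJ)/def2-SVP. The calculation gives a barrier of 24.1 kcal/mol in electronic energy above the reactant at its lowest located minimum at ωB97M-V/def2-TZVP//B3LYP-D3(BJ)/def2-SVP in the gas phase. The blind forecast of 19.0 kcal/mol for the barrier in electronic energy above the reactant at its lowest located minimum at ωB97M-V/def2-TZVP//B3LYP-D3(BJ)/def2-SVP in the gas phase proved 5.1 kcal/mol too low.

What do other levels say? The barrier in electronic energy above the reactant at its lowest located minimum in the gas phase, always with the saddle point and the minima on both sides as optimised at B3LYP-D3(BJ)/def2-SVP, comes to 12.9 kcal/mol at B3LYP-D3(BJ)/def2-SVP, 13.0 kcal/mol at B3LYP-D3(BJ)/6-31G(d), 19.7 kcal/mol at M06-2X/6-311+G(d,p), 19.9 kcal/mol at ωB97X-D/def2-SVP and 24.1 kcal/mol at ωB97M-V/def2-TZVP. Where does each stand against the geometry's own level? First, from B3LYP-D3(BJ)/def2-SVP to B3LYP-D3(BJ)/6-31G(d)//B3LYP-D3(BJ)/def2-SVP the barrier, counted from the reactant at its lowest located minimum, moves by 0.1 kcal/mol: the two values count as about the same; both barriers are in electronic energy in the gas phase. Next, from B3LYP-D3(BJ)/def2-SVP to M06-2X/6-311+G(d,p)//B3LYP-D3(BJ)/def2-SVP the barrier, counted from the reactant at its lowest located minimum, rises by 6.8 kcal/mol; both barriers are in electronic energy in the gas phase. And then, from B3LYP-D3(BJ)/def2-SVP to ωB97X-D/def2-SVP//B3LYP-D3(BJ)/def2-SVP the barrier, counted from the reactant at its lowest located minimum, rises by 7.0 kcal/mol; both barriers are in electronic energy in the gas phase.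

Last, surround the molecule with a continuum, and take one solvent at a time. At B3LYP-D3(BJ)/def2-SVP, in electronic energy, a conductor-like polarizable continuum model of toluene in place of the gas phase raises the barrier, counted from the reactant at its lowest located minimum, by 1.1 kcal/mol. Staying with that solvent, at B3LYP-D3(BJ)/def2-SVP, in electronic energy, the SMD (solvation model based on density) continuum model of toluene in place of the gas phase moves the barrier, counted from the reactant at its lowest located minimum, by 0.6 kcal/mol: the two values count as about the same. Now the other solvent. At B3LYP-D3(BJ)/def2-SVP, in electronic energy, a conductor-like polarizable continuum model of acetonitrile in place of the gas phase raises the barrier, counted from the reactant at its lowest located minimum, by 2.0 kcal/mol. Staying with this one too, at B3LYP-D3(BJ)/def2-SVP, in electronic energy, the SMD (solvation model based on density) continuum model of acetonitrile in place of the gas phase raises the barrier, counted from the reactant at its lowest located minimum, by 1.5 kcal/mol.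

And where does the step lead? The path ends with a -15.5 kcal/mol reaction energy in electronic energy between the minima at the two ends of the path at ωB97M-V/def2-TZVP//B3LYP-D3(BJ)/def2-SVP in the gas phase. The calculation also holds a -24.4 kcal/mol reaction energy in electronic energy between the minima at the two ends of the path at B3LYP-D3(BJ)/def2-SVP in the gas phase. The step then delivers a -17.3 kcal/mol reaction energy in electronic energy between the reactant and the product, each at its lowest located minimum at ωB97M-V/def2-TZVP//B3LYP-D3(BJ)/def2-SVP in the gas phase. As for the energy released, the blind forecast of -27.0 kcal/mol for the reaction energy in electronic energy between the reactant and the product, each at its lowest located minimum at ωB97M-V/def2-TZVP//B3LYP-D3(BJ)/def2-SVP in the gas phase proved 9.7 kcal/mol too low.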